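Let us put the step on the board: `[c:5]1(cnc2c(c1)nc(COc1c(F)c(S(N)(=O)=O)c(F)cc1)s2)[Cl:1].c1cc(cc[c:7]1[O-:6])F>>[c:7]1([O:6][c:5]2cnc3c(c2)nc(s3)COc2c(F)c(c(cc2)F)S(N)(=O)=O)ccc(F)cc1.[Cl-:1]`

The forecaster thought at once of the pyridine nitrogen: charge arriving at C5 could not move directly onto it. The forecaster judged the ring's activation weak beside a true ortho or para position, and it reasoned that an addition intermediate would get poor stabilisation. The forecaster expected C5-O6 to be well stretched at the saddle point beside a normal aryl ether. It reasoned that C5-Cl1 should be moderately elongated, since the ring could carry only part of the charge and chloride would have to begin leaving early to take it up.

The forecaster judged the 4-fluorophenoxide a weak nucleophile with its charge well stabilised. It reasoned that the two partners would bind each other strongly through ion-dipole contacts, and that part of that binding would have to be given up at the saddle point. The forecaster inferred its barrier from these two points and from the lack of direct activation by the nitrogen.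

Now we look at the drawing itself. The substrate has a ring bearing two fluorines and a sulfonamide group, tied through an ether oxygen and a methylene group to a thiazole ring fused to a pyridine ring. Cl1 sits on C5 of that pyridine ring. The 4-fluorophenoxide brings O6, bonded to C7, with its formal negative charge. C5-O6 forms. C5-Cl1 breaks.

The drawing shows an attack of an anion on a halogen-bearing aromatic carbon.

How high is the climb?

Energies and geometries come from a neural network potential, OrbMol v2. Energies are gas-phase electronic energy, measured from the two partners' complex, save where noted.

For the climb we write up a barrier that comes to 20.7 kcal/mol. The blind guess of 25.0 kcal/mol for the barrier came out 4.3 kcal/mol too high. Across the whole step we note a reaction energy that comes to -14.1 kcal/mol between the path's two minima, the products staying together as one complex. A single starting conformer underlies the barrier.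

Now for the bonds. Wiberg bond orders and charges are those of GFN2-xTB. At the saddle point the board gets C5-O6 with a bond order of 0.57 in the transition state, C5-Cl1 with a bond order of 0.86 and C7-O6 with a bond order of 1.14. Between the two partners, the substrate has taken up charge at the transition state, and the 4-fluorophenoxide has given up charge at the transition state.

We turn to the lengths. On the leaving side we mark a C5-Cl1 distance of 1.73 Å at the reactant end, and the saddle point has a C5-Cl1 separation of 1.82 Å at the transition state. As to that length, the forecast of 2.05 Å for C5-Cl1 came out 0.23 Å too long. On the forming side we mark a C5-O6 distance of 1.37 Å at the path's product end, and the saddle point has a C5-O6 separation of 1.69 Å at the saddle. The forecast of 1.88 Å for C5-O6 proved 0.19 Å too long. The potential approximates ωB97M-V in def2-TZVPD. To match DFT on similar steps, the energy of the saddle point was lowered by three tenths of a kcal/mol.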